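`C/[N:9]=[CH:3]/[CH:7]=[C:4](/c1cccc([N+](=O)[O-])c1)[CH3:2]>>C[NH:9]/[CH:3]=[CH:7]\[C:4](c1cccc([N+](=O)[O-])c1)=[CH2:2]`

`CC(C)C/[C:4](=[CH:7]/[CH:3]=[N:9]/C)[CH3:2]>>CC(C)C[C:4](/[CH:7]=[CH:3]\[NH:9]C)=[CH2:2]`

Taken from left to right as drawn, each of the two reactions is a [1,5] sigmatropic shift of hydrogen from a methyl group, cis to the imine carbon and facing the lone pair of nitrogen, to the nitrogen of a 1-azadiene, giving a dienamine.

In the 3-nitrophenyl member and the isobutyl member alike, the same five heavy atoms carry the change: C2, C4, C7, C3 and N9, with the former H2 as the hydrogen that changes partner. On the left-hand side of each reaction, H2 belongs to the methyl carbon C2 on C4. C4 is double-bonded to C7, C7 is single-bonded to C3, and C3 is double-bonded to N9. On the right-hand side of each stands a dienamine, with the former H2 on N9 and with C2 as a methylene end. The H2-N9 bond forms and the H2-C2 bond breaks. C2-C4 and C7-C3 each rise to a double bond; C4-C7 and C3-N9 each drop to a single bond.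

The one group that is changed is the group on C4. In the 3-nitrophenyl member it is an aromatic ring, joined to C4 through a ring carbon and bearing its nitro group at the meta position. In the isobutyl member it is an open chain, joined to C4 through its methylene carbon. On both sides of both reactions the group stands on C4, an atom whose bonds change. On the left-hand side C4 is the neighbour of C2, the carbon that holds H2. On the right-hand side N9, the atom that holds H2, lies three bonds from C4.

Only the level changes; the reaction energies stay electronic and in the gas phase; a reaction energy is, for both members, the difference between the reactant and the product, each at its lowest located minimum, left-hand side subtracted from right-hand side; which member has the lower, that is the more negative, reaction energy is said only for differences above 1.0 kcal/mol; structures are not part of the comparison: reactants and products are those optimised at B3LYP-D3(BJ)/def2-SVP for both levels.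

Taken at B3LYP-D3(BJ)/def2-SVP, the reaction energy is 2.0 kcal/mol in the 3-nitrophenyl member's case and 4.6 kcal/mol in the isobutyl member's, so that the 3-nitrophenyl member lies 2.6 kcal/mol lower.

At B3LYP-D3(BJ)/def2-TZVP, 1.7 kcal/mol is computed as the reaction energy of the 3-nitrophenyl member, 5.9 kcal/mol as that of the isobutyl member: a difference of 4.2 kcal/mol, and the 3-nitrophenyl member lies lower.

Subtracting the 3-nitrophenyl member's reaction energy from the isobutyl member's gives the energy of a formal exchange: the isobutyl member's reaction forwards, the 3-nitrophenyl member's backwards.

The step from B3LYP-D3(BJ)/def2-SVP to B3LYP-D3(BJ)/def2-TZVP changes the reaction energy of the 3-nitrophenyl member by -0.3 kcal/mol and that of the isobutyl member by +1.3 kcal/mol; that takes the difference from +2.6 kcal/mol to +4.2 kcal/mol: a change of 1.6 kcal/mol.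

From 134 reactions of this class 161 pairs were formed and counted: signs aside, the median is 0.4 kcal/mol for a reaction energy's shift and 0.4 kcal/mol for a difference's change, and 1.1 kcal/mol bounds the change in eight pairs out of ten; a lower member is named at B3LYP-D3(BJ)/def2-SVP in 106 pairs; at B3LYP-D3(BJ)/def2-TZVP that member stays lower in 95, gives way in none, and the call is too close in 11; this pair is one of the pairs counted for the class.

For a pair of the class that was not counted, take the difference as it stands at B3LYP-D3(BJ)/def2-SVP and use that value at B3LYP-D3(BJ)/def2-TZVP: eight pairs out of ten stay within 1.1 kcal/mol; the lower member stays the lower in 95 of 106 pairs that can be ranked; single reaction energies are shifted no more than differences in this class: 0.4 kcal/mol against 0.4 kcal/mol in the median; the counts compare one setting with the other and give no verdict on either level.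

In this pair the difference changes by 1.6 kcal/mol, outside the rule's 1.1 kcal/mol; the ranking is the same both times: the 3-nitrophenyl member lies lower at B3LYP-D3(BJ)/def2-SVP and at B3LYP-D3(BJ)/def2-TZVP.

How often such an estimate holds was counted on some computed cases of the class; for further cases it may hold less often.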